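Start with what is certain, the drawing itself: `C[S@@:4](=[N:9]S(=O)(=O)C1CC1)[C:7](C)(C)[CH3:6]>>C[S:4][NH:9]S(=O)(=O)C1CC1.C[C:7](C)=[CH2:6]`. S4 bears a methyl group, a double bond to N9 and the carbon C7. N9 carries a sulfonyl group, and the sulfur of that group holds a cyclopropyl ring. C7 bears two methyl groups and C6, a third methyl carbon, and H6 sits on C6. What must change? H6-N9 forms, H6-C6 breaks and C7-S4 breaks, while C6-C7 rises to a double bond and S4-N9 drops to a single bond.

As drawn, from left to right, this step is a syn elimination of a sulfilimine over five centres, the nitrogen taking the beta hydrogen, giving an alkene and a sulfenamide.

What can the structures alone say about the cost of this? The forecaster reasoned that the tertiary C7 would hold a weak C7-S4 bond. That bond should then be easy to cleave. The forecaster argued that the sulfonyl group would make N9 a weaker internal base, and that this would push the barrier up. The forecaster concluded that the barrier should lie at the lower end for cyclic eliminations of this kind. The forecaster reasoned that a carbon-hydrogen bond and a weak carbon-sulfur bond would be traded for a carbon-carbon pi bond and a strong H6-N9 bond. The forecaster expected the electronic energy change to be modestly downhill.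

How high is the saddle point, then? One convention has to be fixed beforehand: energies are given in electronic energy at ωB97M-V/def2-TZVP//B3LYP-D3(BJ)/def2-SVP in the gas phase and a barrier is counted from the reactant at its lowest located minimum, unless something else is named. The climb comes out as a barrier of 30.4 kcal/mol above the reactant at its lowest located minimum, in electronic energy at ωB97M-V/def2-TZVP//B3LYP-D3(BJ)/def2-SVP in the gas phase. The blind forecast of 27.0 kcal/mol for the barrier in electronic energy above the reactant at its lowest located minimum at ωB97M-V/def2-TZVP//B3LYP-D3(BJ)/def2-SVP in the gas phase proved 3.4 kcal/mol too low.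

But is that bare number the one to quote? It leaves out the vibrations. Zero-point energy is the vibrational energy a molecule keeps even at its lowest level. With that term counted, the step faces a barrier of 26.7 kcal/mol above the reactant at its lowest located minimum, in electronic energy with zero-point energy at ωB97M-V/def2-TZVP//B3LYP-D3(BJ)/def2-SVP in the gas phase. What of enthalpy? The saddle point then carries a barrier of 26.7 kcal/mol above the reactant at its lowest located minimum, in enthalpy at ωB97M-V/def2-TZVP//B3LYP-D3(BJ)/def2-SVP in the gas phase. And free energy? The climb comes to a barrier of 26.9 kcal/mol above the reactant at its lowest located minimum, in free energy (harmonic, 1 atm) at ωB97M-V/def2-TZVP//B3LYP-D3(BJ)/def2-SVP in the gas phase. The low modes need checking next. Their treatment brings a barrier of 26.7 kcal/mol above the reactant at its lowest located minimum, in free energy (low modes after Grimme, 1 atm) at ωB97M-V/def2-TZVP//B3LYP-D3(BJ)/def2-SVP in the gas phase. One question remains, the standard state. With harmonic modes, the calculation gives a barrier of 26.9 kcal/mol above the reactant at its lowest located minimum, in free energy (harmonic, 1 M) at ωB97M-V/def2-TZVP//B3LYP-D3(BJ)/def2-SVP in the gas phase. With the low modes treated as well, the step shows a barrier of 26.7 kcal/mol above the reactant at its lowest located minimum, in free energy (low modes after Grimme, 1 M) at ωB97M-V/def2-TZVP//B3LYP-D3(BJ)/def2-SVP in the gas phase.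

Where does the step lead? The calculation finds a reaction energy of -2.1 kcal/mol between the minima at the two ends of the path, in electronic energy at ωB97M-V/def2-TZVP//B3LYP-D3(BJ)/def2-SVP in the gas phase. The same path shows a reaction energy of -10.4 kcal/mol between the minima at the two ends of the path, in electronic energy at B3LYP-D3(BJ)/def2-SVP in the gas phase. The products show a reaction energy of 3.6 kcal/mol between the separate, relaxed molecules of the two sides, in electronic energy at ωB97M-V/def2-TZVP//B3LYP-D3(BJ)/def2-SVP in the gas phase. The blind forecast of -4.0 kcal/mol for the reaction energy in electronic energy between the separate, relaxed molecules of the two sides at ωB97M-V/def2-TZVP//B3LYP-D3(BJ)/def2-SVP in the gas phase proved 7.6 kcal/mol too low.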